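`C[CH:1](OC(O)[C:3](O)=[O:6])[OH:4]`

Four bonds carry this step: C3-H1 and O6-H4 form, while C1-H1 and O4-H4 break. The reactant `C[CH:1](OC(O)[C:3](O)=[O:6])[OH:4]` holds both ends of the exchange in one molecule. C1 bears a methyl group, the hydrogen H1, the hydroxyl oxygen O4 with H4, and the ether oxygen that links it to the rest of the chain. C3 is the carbon of the carboxylic acid group, with O6 as its doubly bonded oxygen. In the product `C[C:1](OC(O)[CH:3](O)[OH:6])=[O:4]`, both hydrogens stand at the other end: the former H1 on C3 and the former H4 on O6. Alongside the transfers, C1-O4 rises to a double bond, and C3-O6 drops to a single bond. Read from the drawn structures, the carbon C1 becomes the carbonyl carbon of an acetate ester, and the acid carbon C3 ends with two hydroxyl groups and a hydrogen. At the saddle point the reacting atoms C1, H1, C3, O6, H4 and O4 form a ring of six atoms.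

The saddle point and the minima on both sides were optimised at B3LYP-D3(BJ)/def2-SVP; every other level treated in this discussion is a single point on those structures. Two questions are open. How high is the barrier for moving two hydrogens across this ring? And how does that number differ from one of these levels to the next?

A convention is needed at this point: unless something else is named, an energy here is an electronic energy at B3LYP-D3(BJ)/def2-SVP in the gas phase, and a barrier is counted from the minimum at the reactant end of the path. For the geometry's own level the calculation finds a barrier in electronic energy above the minimum at the reactant end of the path at B3LYP-D3(BJ)/def2-SVP in the gas phase that comes to 43.4 kcal/mol. Leaving the dispersion term out yields a barrier in electronic energy above the minimum at the reactant end of the path at B3LYP/def2-SVP//B3LYP-D3(BJ)/def2-SVP in the gas phase that comes to 43.7 kcal/mol. The next level in the series has a barrier in electronic energy above the minimum at the reactant end of the path at M06-2X/def2-TZVP//B3LYP-D3(BJ)/def2-SVP in the gas phase that comes to 49.1 kcal/mol. The remaining level returns a barrier in electronic energy above the minimum at the reactant end of the path at ωB97M-V/def2-TZVP//B3LYP-D3(BJ)/def2-SVP in the gas phase that comes to 48.3 kcal/mol.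

What lies between the two ends of the path? The geometry's own level has a reaction energy of -0.8 kcal/mol in electronic energy between the minima at the two ends of the path at B3LYP-D3(BJ)/def2-SVP in the gas phase. The single points come to a reaction energy of -1.3 kcal/mol in electronic energy between the minima at the two ends of the path at B3LYP/def2-SVP//B3LYP-D3(BJ)/def2-SVP in the gas phase, then a reaction energy of -1.8 kcal/mol in electronic energy between the minima at the two ends of the path at M06-2X/def2-TZVP//B3LYP-D3(BJ)/def2-SVP in the gas phase, and a reaction energy of -1.4 kcal/mol in electronic energy between the minima at the two ends of the path at ωB97M-V/def2-TZVP//B3LYP-D3(BJ)/def2-SVP in the gas phase.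

The shifts of the barrier against the geometry's own level are taken in the same order. As for the dispersion correction, at B3LYP-D3(BJ)/def2-SVP, in electronic energy, the D3(BJ) dispersion term moves the barrier, counted from the minimum at the reactant end of the path, by 0.4 kcal/mol, which counts as about the same. Going from B3LYP-D3(BJ)/def2-SVP to M06-2X/def2-TZVP//B3LYP-D3(BJ)/def2-SVP, in electronic energy in the gas phase, raises the barrier, counted from the minimum at the reactant end of the path, by 5.7 kcal/mol. For the remaining level, going from B3LYP-D3(BJ)/def2-SVP to ωB97M-V/def2-TZVP//B3LYP-D3(BJ)/def2-SVP, in electronic energy in the gas phase, raises the barrier, counted from the minimum at the reactant end of the path, by 4.9 kcal/mol.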